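On seeing the two structures, the forecaster thought at once of the silicon atom. They are drawn as `C[C:1](=[O:4])[N:2](c1cccc(C#N)c1)[SiH3:3]>>C/[C:1]([O:4][SiH3:3])=[N:2]\c1cccc(C#N)c1`. As drawn, from left to right, this step is a 1,3-shift of a silyl group from nitrogen to oxygen. Read off the drawing, Si3 stands on N2 at the left and on O4 at the right, so the Si3-O4 bond forms and the Si3-N2 bond breaks in the same step. N2 also carries an aryl ring with a cyano group in the meta position, and C1 carries a methyl group. Between the two sides, the N2-C1 bond gains double-bond character and the C1-O4 bond drops to a single bond.

What do we need to ask at this point? Three things: how high the climb is, how long the two silicon bonds are at the top, and where the transition state sits between the two ends.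

The forecaster pictured silicon bound partly to N2 and partly to O4 at the transition state, in a ring closed through C1. It reasoned that nothing charged or detached should appear on the way. It expected the cost to come from closing that small ring and from weakening the delocalisation in the amide unit. The forecaster judged the height of the barrier from those two costs. For the lengths, the forecaster reasoned that the ring should force N2 and O4 to sit at comparable distances from silicon. The forecaster reasoned that the cyano group should weaken the silicon-nitrogen bond and favour the product. It also expected oxygen to be the more silicon-loving atom. The forecaster expected a product only mildly favoured, and it reasoned that the transition state should lie close to midway, in a central position.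

Each of these claims needs a number behind it. How is an energy to be read here? The setting, unless another is named: free energy (low modes after Grimme, 1 atm), ωB97M-V/def2-TZVP//B3LYP-D3(BJ)/def2-SVP, the gas phase, with a barrier measured from the reactant at its lowest located minimum. How many stages does the path have? The path runs in one stage. For the climb itself the calculation gives a barrier of 10.9 kcal/mol in free energy (low modes after Grimme, 1 atm) above the reactant at its lowest located minimum at ωB97M-V/def2-TZVP//B3LYP-D3(BJ)/def2-SVP in the gas phase. The blind forecast of 22.0 kcal/mol for the barrier in free energy (low modes after Grimme, 1 atm) above the reactant at its lowest located minimum at ωB97M-V/def2-TZVP//B3LYP-D3(BJ)/def2-SVP in the gas phase proved 11.1 kcal/mol too high. Next comes a 0.4 kcal/mol reaction energy in free energy (low modes after Grimme, 1 atm) between the reactant and the product, each at its lowest located minimum at ωB97M-V/def2-TZVP//B3LYP-D3(BJ)/def2-SVP in the gas phase.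

Now the lengths, each taken on its own. For the breaking bond, the optimised path has Si3-N2 at 1.80 Å at the reactant end of the path and Si3-N2 at 2.04 Å at the transition state. The forecast of 2.05 Å for Si3-N2 proved 0.01 Å too long, which counts as a hit. For the forming bond, the product end comes with Si3-O4 at 1.72 Å at the product end of the path, and the transition state with Si3-O4 at 1.94 Å at the transition state. The forecast of 2.05 Å for Si3-O4 proved 0.11 Å too long, which counts as a hit.

Lengths alone leave open how far each bond has travelled, and that needs a different measure. Charges are IAO charges and bond orders are Wiberg bond orders in the IAO basis, at B3LYP-D3(BJ)/def2-SVP. The computed structure has a bond order of 0.44 for Si3-O4 at the transition state and a bond order of 0.45 for Si3-N2. The other two bonds of the ring carry a bond order of 1.46 for N2-C1 and a bond order of 1.33 for C1-O4. Si3-O4 has covered 58% of the way to its product bond order, and Si3-N2 has covered 46% of the way to its product bond order. The two forming and breaking bonds have made 52% of their change in bond order on average. The blind forecast that the transition state would be central holds: the transition state is central.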